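How does the ring in `[CH:6]1=[C:2](c2ccco2)[CH2:9][N:1]=[N:7][CH2:3]1` let go of its nitrogen, and what does the path to the diene look like?

Let us begin with what the drawing tells us. The molecule holds a six-membered ring of four carbons and two nitrogens, and a furan ring hangs on it as a substituent. That furan ring sits on C2, and a double bond joins C2 to its neighbour C6. The next atom along from C6 is C3, a methylene group, and C3 is bonded to N7. On the other side of C2 stands C9, a second methylene group, and C9 is bonded to N1. N7 and N1 are joined by a double bond, which closes the ring. So each nitrogen has a methylene group as its carbon neighbour.

Now set that beside the products, `[CH2:3]=[CH:6][C:2](=[CH2:9])c1ccco1` and `[N:1]#[N:7]`. C9-N1 breaks and C3-N7 breaks, so the ring opens at two places and two bonds are lost. C9-C2 rises to a double bond, and so does C6-C3. C2-C6 drops to a single bond. N7-N1 rises to a triple bond and leaves as the nitrogen molecule. The furan ring is drawn the same on both sides, and its single bond to C2 stays as drawn.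

That leaves three things for us to settle. How high is the barrier? Where along the path does the transition state lie? And do the two carbon-nitrogen bonds change together or one after the other?

A word on the numbers we will use: what follows is electronic energy at B3LYP-D3(BJ)/def2-SVP in the gas phase wherever nothing else is named, with each barrier counted from the minimum at the reactant end of the path. Also, by bond order is meant the Wiberg bond order in the IAO basis.

Let us walk from the reactant end and keep our eyes on the two carbon-nitrogen bonds, here on the climb: 25% into the stretch of the path in which the bonds change, the electronic energy at B3LYP-D3(BJ)/def2-SVP in the gas phase stands at 10.2 kcal/mol above the minimum at the reactant end of the path; C9-N1 is 1.76 Å long (bond order 0.67), C3-N7 is 1.84 Å long (0.61).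

The next place to look is the top of that climb. The transition state comes at 29% of the stretch of the path in which the bonds change, and judged by how far the bond changes have come, the transition state is early. The calculation puts this saddle point at a 10.5 kcal/mol barrier in electronic energy above the minimum at the reactant end of the path at B3LYP-D3(BJ)/def2-SVP in the gas phase. Beside it stands a 13.5 kcal/mol barrier in electronic energy above the minimum at the reactant end of the path at ωB97M-V/def2-TZVP//B3LYP-D3(BJ)/def2-SVP in the gas phase.

Does the path pause anywhere on its way to the products? The path has a single stage.

Turn now to the timing of the two carbon-nitrogen bonds. C9-N1 is half changed at 38% of the stretch of the path in which the bonds change, and C3-N7 is half changed at 33% of that stretch.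

Then go to the product end of the stretch and look at those same two bonds once more: 98% into the stretch of the path in which the bonds change, the electronic energy at B3LYP-D3(BJ)/def2-SVP in the gas phase stands at 19.6 kcal/mol below the minimum at the reactant end of the path; C9-N1 is 2.50 Å long (bond order 0.06), C3-N7 is 2.55 Å long (0.05).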